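`CC(C)O[C:7](=[O:2])[CH:6]=[C:10]=[O:1].C[C:3](CF)=[O:8]>>CC(C)O[C:7]1=[CH:6][C:10](=[O:1])[O:8][C@:3](C)(CF)[O:2]1`

`FC(F)(F)[C:7]([CH:6]=[C:10]=[O:1])=[O:2].C[C:3](CF)=[O:8]>>C[C@@:3]1(CF)[O:2][C:7](C(F)(F)F)=[CH:6][C:10](=[O:1])[O:8]1`

The pair shown is made of two reactions of a single class: each time, from left to right as drawn, a [4+2] cycloaddition of an alpha-oxoketene with a carbonyl compound to a 1,3-dioxin-4-one.

Same in both members: the carbonyl compound on the left-hand side, whose carbon C3 is double-bonded to O8 and carries a methyl group and a fluoromethyl group. Beside it stands the alpha-oxoketene chain: C10 carries O1 and is double-bonded to C6, C6 is joined to C7, and C7 is double-bonded to O2. The right-hand side of each reaction is a single molecule with a six-membered ring, running C7, C6, C10, O8, C3, O2 and back to C7. Two bonds form, the same two in both members: O2-C3 and C10-O8 close the ring. No bond is gone altogether. C3-O8, O2-C7 and C6-C10 each drop to a single bond, and C7-C6 rises to a double bond. Now the one group that is changed: the isopropoxy member has an isopropoxy group on C7, bound through its oxygen, and the trifluoromethyl member has a trifluoromethyl group on C7, bound through its carbon. On both sides of the reaction, this group stands directly on C7, an atom whose bonds change, and next to O2, one end of a new bond.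

Structures are not part of the comparison: reactants and products are those optimised at B3LYP-D3(BJ)/def2-SVP for both levels; right-hand side less left-hand side, taken between the separate, relaxed molecules of the two sides: that is either member's reaction energy; only the level changes; the reaction energies stay electronic and in the gas phase; two reaction energies within 1.0 kcal/mol of each other are too close to call; otherwise the more negative one is named as the lower.

At B3LYP/def2-SVP, -12.0 kcal/mol is computed as the reaction energy of the isopropoxy member, -23.5 kcal/mol as that of the trifluoromethyl member, so that the trifluoromethyl member lies 11.5 kcal/mol lower.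

At B3LYP-D3(BJ)/def2-SVP the isopropoxy member shows a reaction energy of -19.0 kcal/mol, the trifluoromethyl member one of -29.9 kcal/mol: a difference of 10.9 kcal/mol, and the trifluoromethyl member lies lower.

The trifluoromethyl member's reaction energy less the isopropoxy member's equals the energy of an exchange on paper, in which the trifluoromethyl member's reaction runs forwards and the isopropoxy member's backwards.

The isopropoxy member's reaction energy shifts by -7.0 kcal/mol between B3LYP/def2-SVP and B3LYP-D3(BJ)/def2-SVP; the trifluoromethyl member's shifts by -6.4 kcal/mol: the difference goes from -11.5 kcal/mol to -10.9 kcal/mol, a change of 0.6 kcal/mol.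

Within the class (828 counted pairs from 470 reactions), this change of level shifts a reaction energy by 5.6 kcal/mol and the difference within a pair by 0.5 kcal/mol, median sizes; in eight pairs out of ten the difference changes by at most 1.1 kcal/mol; 572 pairs can be ranked at B3LYP/def2-SVP, and at B3LYP-D3(BJ)/def2-SVP the ranking is unchanged in 503, reversed in 1 and lost, as too close, in 68; the pairs counted for the class include this pair.

If a pair is a new one of this class, estimate the difference at B3LYP-D3(BJ)/def2-SVP by the one at B3LYP/def2-SVP; eight times out of ten the two lie within 1.1 kcal/mol; in 503 of the 572 ranked pairs the lower member stays the same; single reaction energies are shifted at least twice as much, 5.6 kcal/mol against 0.5 kcal/mol in the median; the accuracy of either level is not what these counts test.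

Carried over unchanged, this pair's difference would be off by 0.6 kcal/mol, within the 1.1 kcal/mol allowed; at B3LYP/def2-SVP as at B3LYP-D3(BJ)/def2-SVP, the lower reaction energy belongs to the trifluoromethyl member.

How often such an estimate holds was counted on some computed cases of the class; for further cases it may hold less often.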